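Question: for the reaction `O=[CH:4][CH:1]=[O:3].N[OH:9]>>N[O:9][C:4](=O)[CH2:1][OH:3]`, what would one forecast from the structures alone for the barrier, for the lengths of C4-O9 and O9-H9 at the transition state and for the position of that transition state, and what does the calculation give?

The forecaster thought at once of an internal redox of the dialdehyde `O=[CH:4][CH:1]=[O:3]`, brought about by `N[OH:9]`. It pictured the oxygen O9 attacking C4, H4 moving as a hydride from C4 to C1, and H9 going as a proton from O9 to O3. The forecaster reasoned that a hydride shift between two neighbouring carbons should be costly. It thought that this cost would be added to by the coupling with the attack of a neutral, weak oxygen nucleophile and with a proton transfer. The forecaster argued that the amino group next to O9 should help the attack somewhat and that the hydrogen on O9 should be moderately acidic. On this the forecaster judged what an uncatalysed change of several bonds should cost, and that was its guess for the barrier.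

On the lengths, the forecaster reasoned that H4 could only leave C4 once that carbon had gained tetrahedral character, so it expected C4-O9 to be largely made at the transition state. The forecaster thought that a proton on O3 would make C1 ready to accept the hydride, so it expected H9 to be substantially transferred. It expected O9-H9 to be stretched beyond a normal bond, with the hydride shift as the crest. The forecaster pictured the heavy-atom bond nearly made and the hydride about in the middle of its shift, and it concluded that the transition state should be central.

As drawn, three bonds form, C1-H4, C4-O9 and O3-H9, and two bonds break, C4-H4 and O9-H9. The carbonyl bond C1-O3 drops to a single bond in the one product, `NOC(=O)CO`. At the transition state the reacting atoms form a ring of six atoms.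

Bond orders (Wiberg, IAO basis) and IAO charges are ours, at B3LYP-D3(BJ)/def2-SVP on the geometries of the RGD1 data set. The saddle point and the energies are that set's own: electronic energies at B3LYP-D3/TZVP in the gas phase, each side as the set optimised it, each molecule on its own. The set assigned the saddle point to this reaction with a trained classifier, and it reports no path followed from it at a DFT level.

The heavy-atom bond comes up as the opening item, and the optimised saddle point has C4-O9 at 1.60 Å at the transition state, with a bond order of 0.64 for C4-O9. On this length, the forecast of 1.52 Å for C4-O9 is 0.08 Å shorter than the calculated value and counts as a hit. Next is the proton H9 between its two oxygens: the geometry shows O9-H9 at 1.52 Å and O3-H9 at 1.06 Å. For the oxygen-hydrogen bond that breaks, the forecast of 1.35 Å for O9-H9 is 0.17 Å shorter than the calculated value. In shares of change, O9-H9 has made 77% of its change in bond order, and O3-H9 has made 74% of its change in bond order.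

Now the hydrogen H4 between the two carbons. The same structure holds C4-H4 at 1.17 Å and C1-H4 at 1.90 Å. In bond orders, C4-H4 has made 19% of its change in bond order, and C1-H4 has made 14% of its change in bond order. The hydride is thus less far along than the forecaster pictured, short of the middle of its shift. Set against the attack on C4, at the transition state, C4-O9 is further along than C4-H4. The carbonyl bond that takes up the proton has a bond order of 1.52 for C1-O3 at the transition state. Over the whole set, on average the several forming and breaking bonds stand at 49% of their change in bond order, and the bond orders yield a synchronicity of 0.67 at the transition state. The blind forecast that the transition state would be central holds: the transition state is central.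

The energies remain. Between the two sides the calculation finds a reaction energy of -26.7 kcal/mol. For the way back there is a reverse barrier above the product that comes to 66.8 kcal/mol. In the forward direction the saddle point stands for a barrier above the separate reactants that comes to 40.0 kcal/mol. As to that height, the blind forecast of 40.0 kcal/mol for the barrier is exactly the calculated value and counts as a hit.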